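`[H]/[N:2]=[C:7](/[C:5](N)=[N:3]/C)[N:9](C)N`

Notes to self on the bonds to track: N9-N3 forms and N9-C7 breaks. Those are the only bonds that are made and lost in this step; everything else is a change of bond order around them.

Reactant is `[H]/[N:2]=[C:7](/[C:5](N)=[N:3]/C)[N:9](C)N`. C7 carries the imine nitrogen N2, the neighbouring carbon C5, and N9, which is the methylated nitrogen of the hydrazine group. C5 carries an amino group and is doubly bonded to N3, which has its own methyl group. Product is `C[N:3]([C:5](N)=[C:7]=[NH:2])[N:9](C)N`. So the whole hydrazine unit leaves C7 and lands on N3, two atoms along the chain. As drawn, C5-N3 drops to a single bond and C7-C5 rises to a double bond. C7 ends up with only two neighbours, C5 and N2, each drawn with a double bond to it.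

At the saddle point, four of the five labelled atoms form a ring, and one bond, C7-N2, which changes only in its computed order, lies outside that ring.

Bookkeeping before any energies: the level is B3LYP-D3(BJ)/def2-SVP in the gas phase and the energies are given in electronic energy, unless something else is named; a barrier is counted from the minimum at the reactant end of the path. The saddle point and the minima on both sides were optimised at that level, and every other level is a single point on those same geometries.

Questions I want answered. How high is the barrier at the geometry's own level? How far does the number differ at the three other levels? What does the step cost between its two end minima?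

For the step at the geometry's own level, the calculation finds a barrier of 97.4 kcal/mol in electronic energy above the minimum at the reactant end of the path at B3LYP-D3(BJ)/def2-SVP in the gas phase. Between the end points it comes with a 61.3 kcal/mol reaction energy in electronic energy between the minima at the two ends of the path at B3LYP-D3(BJ)/def2-SVP in the gas phase.

Now the other levels, one after another. The single points of the next one yield a barrier of 98.5 kcal/mol in electronic energy above the minimum at the reactant end of the path at B3LYP/def2-SVP//B3LYP-D3(BJ)/def2-SVP in the gas phase. As for the shift, set against B3LYP-D3(BJ)/def2-SVP, B3LYP/def2-SVP//B3LYP-D3(BJ)/def2-SVP raises the barrier, counted from the minimum at the reactant end of the path, by 1.1 kcal/mol, both in electronic energy in the gas phase. The end points here are separated by a 61.4 kcal/mol reaction energy in electronic energy between the minima at the two ends of the path at B3LYP/def2-SVP//B3LYP-D3(BJ)/def2-SVP in the gas phase.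

Next level in the series: the single points return a barrier of 96.5 kcal/mol in electronic energy above the minimum at the reactant end of the path at M06-2X/def2-TZVP//B3LYP-D3(BJ)/def2-SVP in the gas phase. Set against B3LYP-D3(BJ)/def2-SVP, M06-2X/def2-TZVP//B3LYP-D3(BJ)/def2-SVP moves the barrier, counted from the minimum at the reactant end of the path, by 0.9 kcal/mol, which counts as about the same, both in electronic energy in the gas phase. Alongside it stands a 58.4 kcal/mol reaction energy in electronic energy between the minima at the two ends of the path at M06-2X/def2-TZVP//B3LYP-D3(BJ)/def2-SVP in the gas phase.

For the remaining level I get a barrier of 96.3 kcal/mol in electronic energy above the minimum at the reactant end of the path at ωB97M-V/def2-TZVP//B3LYP-D3(BJ)/def2-SVP in the gas phase, and for the end points a 59.3 kcal/mol reaction energy in electronic energy between the minima at the two ends of the path at ωB97M-V/def2-TZVP//B3LYP-D3(BJ)/def2-SVP in the gas phase. Set against B3LYP-D3(BJ)/def2-SVP, ωB97M-V/def2-TZVP//B3LYP-D3(BJ)/def2-SVP lowers the barrier, counted from the minimum at the reactant end of the path, by 1.1 kcal/mol, both in electronic energy in the gas phase.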